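Which bonds have to be made and broken in `c1cc([C:1](/[CH:7]=[CH:4]/COC[CH:6]=[CH2:3])=[CH2:5])ccn1>>c1cc([C:1]2=[CH:7][C@@H:4]3COC[C@H:6]3[CH2:3][CH2:5]2)ccn1`? Let us go through it slowly, one side at a time.

As drawn, from left to right, this step is an intramolecular Diels-Alder reaction.

Two bonds have to be made: C4-C6 and C5-C3. In the drawing, no bond has to be broken outright; the other changes are changes of order. C1-C5 drops to a single bond, C4-C7 drops to a single bond, C6-C3 drops to a single bond, and C1-C7 rises to a double bond.

Now look at the molecule on the left, a single open chain. Its diene is made of C5, C1, C7 and C4. C5 is a terminal methylene carbon, double-bonded to C1, and C7, which bears one hydrogen, is double-bonded to C4. C1 also carries a pyridine ring, attached through the ring carbon opposite the nitrogen. From C4 a tether runs through a methylene group, an ether oxygen and a second methylene group to C6. C6 bears one hydrogen and is double-bonded to C3, a second terminal methylene carbon.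

The molecule on the right is bicyclic. Its six-membered carbon ring runs through C1, C7, C4, C6, C3 and C5. Its five-membered ring, a tetrahydrofuran ring, holds C4, C6, the two methylene carbons of the tether and the oxygen. The two rings share C4-C6. C4 and C6 are stereocentres, each bearing one hydrogen, and C3 and C5 are methylene carbons of the six-membered ring.

The geometries come from B3LYP-D3(BJ)/def2-SVP and stay the same at both levels; each reaction energy is taken between the reactant and the product, each at its lowest located minimum; the energies are electronic, in the gas phase.

The reaction energy of this step is -35.2 kcal/mol at B3LYP-D3(BJ)/def2-SVP, -37.7 kcal/mol at ωB97M-V/def2-TZVP: the reaction energy shifts by -2.5 kcal/mol.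

In this class, with 360 steps counted, the shift has a median of -3.7 kcal/mol, eight of ten from -4.9 kcal/mol to -2.0 kcal/mol; this step, one of those counted, lies inside that span.

As to a further step of the class, take 3.7 kcal/mol off the value at B3LYP-D3(BJ)/def2-SVP, and the result estimates that step's reaction energy at ωB97M-V/def2-TZVP; 1.7 kcal/mol is the margin, as far as that span reaches from the median; that margin is on the change of level alone.

Worked on this step, -35.2 kcal/mol less 3.7 kcal/mol makes -38.9 kcal/mol; the calculation at ωB97M-V/def2-TZVP has -37.7 kcal/mol, 1.2 kcal/mol away, inside the margin.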